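Question: for the step between propylamine and isocyanic acid, how large is the correction to its barrier, which way does it run, and what margin belongs to a further step of its class?

In `C[CH2:6][CH2:3]N.O=[C:5]=[NH:8]>>C/[CH:6]=[CH:3]\N.O=[CH:5][NH2:8]`, an amino group sits on C3 and a methyl group on C6, the carbon next to it, while C5 carries the oxygen and N8 carries one hydrogen. The class of this step gathers steps that start from two molecules, drawn from a public data set and recomputed at one level, in each of which, as here, a carbon-hydrogen bond forms, a hydrogen-nitrogen bond forms, two carbon-hydrogen bonds break, a carbon-carbon single bond becomes a double bond and a carbon-nitrogen double bond becomes a single bond. Of a structure only the changing bonds, and which of them have an atom in common, decide on membership; 9 non-hydrogen atoms is the largest member's size.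

One reactant, `C[CH2:6][CH2:3]N`, is a chain of three carbons with its amino group at one end: C3 is the carbon that bears the nitrogen, and C6 is the middle carbon. The other reactant, `[NH:8]=[C:5]=O`, is isocyanic acid, in which C5 stands between the oxygen and N8, with a double bond to each. On the chain, the C3-H3 bond breaks and the C6-H6 bond breaks. On the acid, the C5-H3 bond forms and the N8-H6 bond forms in the same step. At the saddle point the reacting atoms C3, C6, H6, N8, C5 and H3 form a ring of six atoms. C3-C6 rises to a double bond, and N8-C5 drops to a single bond. The products are `C/[CH:6]=[CH:3]\N`, with the new double bond between the carbons that bear the amino and methyl groups, and `[NH2:8][CH:5]=O`, formamide, in which C5 now bears the former H3 and N8 now bears two hydrogens.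

The two barriers told here count from the separated molecules; in this class two molecules meet at the saddle point; all at B3LYP-D3(BJ)/def2-SVP, geometries and harmonic frequencies too, as ideal gases at 298.15 K and 1 atm each. From electronic to Gibbs free energy a barrier adds three changes: zero-point energy, thermal enthalpy, and entropy times minus the temperature. A correction of +9.5 kcal/mol leads from this step's barrier of 43.2 kcal/mol in electronic energy to 52.7 kcal/mol in free energy. Taken alone the entropy term amounts to +11.5 kcal/mol; joining two freely moving molecules into one unit at the saddle point trades translation and rotation for vibration. 43 steps of the class are counted: their median correction is +8.6 kcal/mol, and four of five run from +7.4 kcal/mol to +9.4 kcal/mol; this step's correction lies over that range. On a further step of the class add 8.6 kcal/mol to the electronic barrier and keep a margin of 1.2 kcal/mol: that held in at least four of five counted steps. Here: 51.8 kcal/mol by the sum, 52.7 kcal/mol by the calculation: 0.9 kcal/mol apart, inside the margin; the margin is the longer of that range's two sides from the median, so a step beyond the end nearer the median can still lie inside it. This step's electronic barrier is better taken from ωB97M-V/def2-TZVP, which on the same geometries gives 53.3 kcal/mol.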